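`C=N[N:7]=[CH2:5].N[CH:1](O)[CH3:4]`

Look at the ring of six reacting atoms at the saddle point, C1, C4, H4, C5, N7 and H1, in this reaction: `C=N[N:7]=[CH2:5].N[CH:1](O)[CH3:4]>>N[C:1](O)=[CH2:4].C=N[NH:7][CH3:5]`. A class here gathers steps in which the same bonds change; in this step a carbon-hydrogen bond forms, a hydrogen-nitrogen bond forms, two carbon-hydrogen bonds break, a carbon-carbon single bond becomes a double bond and a carbon-nitrogen double bond becomes a single bond; its fellow members are steps that start from two molecules, from a public data set, recomputed here. The class takes in which changing bonds share an atom and leaves out all else in a structure; in size the members go up to 9 non-hydrogen atoms.

What are the two molecules? On the left stands an azine: two nitrogens joined by a single bond, each carrying a methylene end on a double bond, and C5 is one of those ends, doubly bonded to N7. Its partner is an amino alcohol, whose C1 bears an amino group, a hydroxyl group, the hydrogen H1 and the methyl carbon C4; H4 is one of the hydrogens on C4. Which bonds change? On the amino alcohol, C4-H4 breaks and C1-H1 breaks. On the azine, H4-C5 forms at the carbon end and H1-N7 forms at the nitrogen. C1-C4 rises to a double bond, and C5-N7 drops to a single bond. What is new in the products? One is an enol, in which C1 bears its amino and hydroxyl groups and a double bond to the methylene end C4. The other is a hydrazone in which C5 is a methyl group and N7 bears the former H1.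

In this class two molecules meet at the saddle point; its barriers here are measured from the separated molecules, at B3LYP-D3(BJ)/def2-SVP, gas phase, on that level's own geometries and harmonic frequencies. Vibrations keep half a quantum each even at absolute zero: the zero-point energy; its change on the way to the saddle point goes into the barrier. In electronic energy the barrier is 43.4 kcal/mol, with zero-point energy 40.9 kcal/mol: this step's correction comes to -2.5 kcal/mol. The class is counted over 43 steps: their median correction is -3.1 kcal/mol, and four in five of them fall between -3.8 kcal/mol and -2.5 kcal/mol; the step told here lies at the upper end of that range. With 3.1 kcal/mol taken off, the electronic barrier met the barrier with zero-point energy within 0.7 kcal/mol in at least four of five counted steps; the same serves for a further step of the class. Checked on this step itself: 40.3 kcal/mol from the rule, 40.9 kcal/mol from the calculation, a distance of 0.6 kcal/mol, inside the margin.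

How often such an estimate holds was counted on some computed cases of the class; for further cases it may hold less often.

With the geometries unchanged, a better level, ωB97M-V/def2-TZVP, gives this step an electronic barrier of 58.8 kcal/mol.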